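For the bonds that have to be made and broken, start from the labelled drawing: `[H]/N=[C:6](\[C:4](C)=[CH2:2])[C:1](C)(C)[NH2:3]>>C[C:4]([CH3:2])=[C:6]=N.C[C:1](C)=[NH:3]`. A carbon-hydrogen bond forms, a carbon-carbon bond breaks, a hydrogen-nitrogen bond breaks, a carbon-carbon single bond becomes a double bond, a carbon-nitrogen single bond becomes a double bond and a carbon-carbon double bond becomes a single bond: this pattern the step shares with the other members of its class, steps that start from one molecule, all from two public data sets, all recomputed alike. The class takes in which changing bonds share an atom and leaves out all else in a structure; in size the members go up to 10 non-hydrogen atoms.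

The bond to make is C2-H3, and the bonds to break are N3-H3 and C1-C6. The starting material is a single open-chain molecule, an imine with a hydrogen on its nitrogen. Its imine carbon, C6, has two carbon neighbours. One is C4, which bears a methyl group and is double-bonded to the methylene end C2. The other is C1, which bears two methyl groups and the amino nitrogen N3. H3 is one of the two hydrogens on N3. C1-N3 rises to a double bond, C4-C6 rises to a double bond, and C2-C4 drops to a single bond. At the saddle point the reacting atoms C2, C4, C6, C1, N3 and H3 form a ring of six atoms. One molecule gives two: a ketenimine, in which C6 carries double bonds to C4 and to its nitrogen and C4 now bears two methyl groups, one of them built on C2; and the imine of acetone, with a new double bond between C1 and N3, which keeps one hydrogen.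

Barriers from the minimum at the reactant end of the path, in electronic energy, in the gas phase, on geometries optimised at B3LYP-D3(BJ)/def2-SVP. The barrier of this step: 58.2 kcal/mol at M06-2X/def2-TZVP; 60.4 kcal/mol at ωB97M-V/def2-TZVP; the move, +2.2 kcal/mol. The class's own record, 62 steps computed alike: a median move of +1.4 kcal/mol, eight of ten from -0.2 kcal/mol to +2.1 kcal/mol: this step lies over the upper end of that span. The class's median move, +1.4 kcal/mol, is smaller than the allowance, so it is the allowance that counts; the barrier at ωB97M-V/def2-TZVP of a next step computed alike is estimated by its barrier at M06-2X/def2-TZVP with the class's median added, give or take 1.6 kcal/mol: it held in eight of ten or more of these steps. Left as it stands, this step's 58.2 kcal/mol at M06-2X/def2-TZVP lies 2.2 kcal/mol from its barrier at ωB97M-V/def2-TZVP; the sum with the median, 59.6 kcal/mol, is 0.8 kcal/mol off, within the allowance; the allowance is the longer of the span's two sides from the median, so a step beyond the end nearer the median can still lie within the allowance. The 62 steps counted include this step.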